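`Cl[C:8]#[N+:5][O-:2].C/[N:4]=[CH:6]/CCC#N`

The ring in which the bonds change holds five atoms at the saddle point, O2, N5, C8, N4 and C6, and the step is drawn as `Cl[C:8]#[N+:5][O-:2].C/[N:4]=[CH:6]/CCC#N>>C[N:4]1[C:8](Cl)=[N:5][O:2][C@@H:6]1CCC#N`. As drawn, from left to right, this step is a 1,3-dipolar cycloaddition of a nitrile oxide to an imine. In `[O-:2][N+:5]#[C:8]Cl` the carbon C8 carries the chlorine and stands in a triple bond to N5, which bears O2; the formal charges are plus on N5 and minus on O2. In `C/[N:4]=[CH:6]/CCC#N` the nitrogen N4 carries a methyl group and stands in a double bond to C6, and C6 carries a chain of two methylene groups that ends in the cyano group. Two bonds form: C8-N4 and O2-C6. N4-C6 drops to a single bond, and C8-N5 is drawn as a double bond in the product.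

The saddle point and the minima on both sides were optimised at B3LYP-D3(BJ)/def2-SVP, and every other level is a single point on those geometries. How high does the barrier stand at each level, what reaction energy does each level give, and how far does each barrier differ from the one at the geometry's own level?

Unless something else is named, barriers are counted from the separated molecules and given in electronic energy, in the gas phase, at B3LYP-D3(BJ)/def2-SVP. For the saddle point as optimised, the calculation gives a 2.4 kcal/mol barrier above the separated molecules, in electronic energy at B3LYP-D3(BJ)/def2-SVP in the gas phase. A single point at the first of the other levels yields a 5.7 kcal/mol barrier above the separated molecules, in electronic energy at M06-2X/6-31G(d)//B3LYP-D3(BJ)/def2-SVP in the gas phase. Exchanging the basis set brings a 5.6 kcal/mol barrier above the separated molecules, in electronic energy at M06-2X/6-311+G(d,p)//B3LYP-D3(BJ)/def2-SVP in the gas phase. Another functional and basis set give a 6.3 kcal/mol barrier above the separated molecules, in electronic energy at ωB97X-D/def2-SVP//B3LYP-D3(BJ)/def2-SVP in the gas phase. The fourth single point puts the saddle point at a 6.9 kcal/mol barrier above the separated molecules, in electronic energy at ωB97M-V/def2-TZVP//B3LYP-D3(BJ)/def2-SVP in the gas phase.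

Now the reaction energies. From the reactants to the product, the calculation arrives at a reaction energy that comes to -52.1 kcal/mol between the separate, relaxed molecules of the two sides, in electronic energy at B3LYP-D3(BJ)/def2-SVP in the gas phase. The first single point shows a reaction energy that comes to -61.0 kcal/mol between the separate, relaxed molecules of the two sides, in electronic energy at M06-2X/6-31G(d)//B3LYP-D3(BJ)/def2-SVP in the gas phase. With the other basis set the step has a reaction energy that comes to -57.7 kcal/mol between the separate, relaxed molecules of the two sides, in electronic energy at M06-2X/6-311+G(d,p)//B3LYP-D3(BJ)/def2-SVP in the gas phase. The third single point yields a reaction energy that comes to -57.9 kcal/mol between the separate, relaxed molecules of the two sides, in electronic energy at ωB97X-D/def2-SVP//B3LYP-D3(BJ)/def2-SVP in the gas phase. The fourth brings a reaction energy that comes to -57.2 kcal/mol between the separate, relaxed molecules of the two sides, in electronic energy at ωB97M-V/def2-TZVP//B3LYP-D3(BJ)/def2-SVP in the gas phase.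

Then the shifts against the geometry's own level, taken in the same order. For the first single point, set against B3LYP-D3(BJ)/def2-SVP, M06-2X/6-31G(d)//B3LYP-D3(BJ)/def2-SVP raises the barrier, counted from the separated molecules, by 3.3 kcal/mol; both barriers are in electronic energy in the gas phase. With the other basis set, set against B3LYP-D3(BJ)/def2-SVP, M06-2X/6-311+G(d,p)//B3LYP-D3(BJ)/def2-SVP raises the barrier, counted from the separated molecules, by 3.2 kcal/mol; both barriers are in electronic energy in the gas phase. For the third single point, set against B3LYP-D3(BJ)/def2-SVP, ωB97X-D/def2-SVP//B3LYP-D3(BJ)/def2-SVP raises the barrier, counted from the separated molecules, by 3.9 kcal/mol; both barriers are in electronic energy in the gas phase. For the fourth, set against B3LYP-D3(BJ)/def2-SVP, ωB97M-V/def2-TZVP//B3LYP-D3(BJ)/def2-SVP raises the barrier, counted from the separated molecules, by 4.5 kcal/mol; both barriers are in electronic energy in the gas phase.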